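Here is the reaction as drawn, and you start with what sits on the reacting atoms: `COC[N+:6]([B-:9](F)(F)[CH2:3][CH:7]=[CH2:1])=[CH2:8]>>COC[N:6]([B:9](F)F)[CH2:8][CH2:1][CH:7]=[CH2:3]`. The step drawn here, read from left to right, is a transfer of the allyl group from boron to the imine carbon within the adduct of an allylborane with an imine, over a ring of six, giving an aminoborane. What does the left side hold? N6 carries a methoxymethyl group and a formal plus charge, and it is double-bonded to C8, a carbon with two hydrogens and nothing else. B9, with a formal minus charge, carries two fluorines and the allyl group, bound through C3, and C7 links C3 to the methylene end, C1. Which bonds change? C1-C8 forms and C3-B9 breaks. C1-C7 drops to a single bond, C7-C3 rises to a double bond, and N6-C8 drops to a single bond. What do you have on the right? N6 now bears the methoxymethyl group, the difluoroboryl group and a butenyl chain, attached through C8, with its double bond at the end of the chain, between C7 and C3. Neither N6 nor B9 has a formal charge there, and B9 has three neighbours: the two fluorines and N6. At the saddle point the six atoms C8, C1, C7, C3, B9 and N6 lie roughly as in the chair form of cyclohexane. No structure was relaxed in a solvent model: each such model acts on the gas-phase geometries as they are; barriers are heights above the reactant at its lowest located minimum; the level is B3LYP-D3(BJ)/def2-SVP throughout, and the kind of energy is electronic. The barrier of this step is 4.5 kcal/mol in the gas phase, 6.1 kcal/mol in a conductor-like polarizable continuum model of acetonitrile, a shift of +1.6 kcal/mol with the change of medium. Looking at all 192 counted steps of this class, this change of medium moves the barrier by +2.0 kcal/mol in the median; +1.1 kcal/mol to +3.1 kcal/mol covers eight of ten steps; this step, itself counted, lies within that span. Should a further step of the class come up, add 2.0 kcal/mol to its barrier in the gas phase to estimate the one in the conductor-like model of acetonitrile, plus or minus 1.1 kcal/mol (so far does the span reach from its median); the margin takes up the spread of the shift: how near a continuum model comes to a real solvent is another matter; the margin of this class is larger than half of its median shift (1.1 kcal/mol against 2.0 kcal/mol): in eight of ten counted steps the barrier shifts the same way, by +1.1 kcal/mol at one end and +3.1 kcal/mol at the other, so the class gives the direction and not the size. For the step at hand, 4.5 kcal/mol plus 2.0 kcal/mol gives 6.5 kcal/mol, and the calculation in the conductor-like model of acetonitrile has 6.1 kcal/mol; the gap, 0.4 kcal/mol, lies inside the margin; without the 2.0 kcal/mol of the rule the gap is 1.6 kcal/mol.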